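Let us start with what is drawn on the board: `[BH3-:4][NH3+:7].C[C:1](C)=[N:8]c1ccc(Br)cc1>>[BH2:4][NH2:7].C[CH:1](C)[NH:8]c1ccc(Br)cc1`. Atom C1 carries two methyl groups and a double bond to N8, and N8 in turn carries a para-bromophenyl ring. On the other partner, B4 and N7 are bonded to each other, with H4 on boron and H7 on nitrogen, and the two atoms bear formal charges of minus and plus. Across the arrow, H7-N8 and H4-C1 form, while H7-N7 and B4-H4 break, and C1-N8 drops to a single bond. The step drawn here, read from left to right, is a transfer of two hydrogens from an amine borane to an imine.

Before we look at any energy, let us recall how a forecaster reasoned from these structures alone. The forecaster reasoned that the hydridic B4-H4 bond would deliver H4 to an electrophilic C1 and that the protic N7-H7 bond would deliver H7 to a basic N8. It thought the effects of the para-bromophenyl ring on those two ends would roughly cancel. It expected the two methyl groups on C1 to make hydride delivery somewhat harder. The forecaster reasoned that moving both hydrogens together should cost energy, with two bonds stretching at once. For the overall balance, the forecaster assumed that taking both hydrogens from the amine borane would be roughly neutral to slightly uphill. It expected the addition of two hydrogens across the carbon-nitrogen double bond to be clearly downhill. The aryl conjugation of the imine should trim that gain slightly.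

Now we fix our convention: energies are given in electronic energy at ωB97M-V/def2-TZVP//B3LYP-D3(BJ)/def2-SVP in the gas phase, unless something else is named, and a barrier is counted from the separated molecules. We begin from the bare electronic energy, where the calculation places a barrier of 12.4 kcal/mol in electronic energy above the separated molecules at ωB97M-V/def2-TZVP//B3LYP-D3(BJ)/def2-SVP in the gas phase. The blind forecast of 24.0 kcal/mol for the barrier in electronic energy above the separated molecules at ωB97M-V/def2-TZVP//B3LYP-D3(BJ)/def2-SVP in the gas phase lies 11.6 kcal/mol over the calculated value.

The next rung is zero-point energy, with a barrier of 11.3 kcal/mol in electronic energy with zero-point energy above the separated molecules at ωB97M-V/def2-TZVP//B3LYP-D3(BJ)/def2-SVP in the gas phase. For enthalpy we write a barrier of 10.2 kcal/mol in enthalpy above the separated molecules at ωB97M-V/def2-TZVP//B3LYP-D3(BJ)/def2-SVP in the gas phase. The harmonic free energy enters as a barrier of 23.5 kcal/mol in free energy (harmonic, 1 atm) above the separated molecules at ωB97M-V/def2-TZVP//B3LYP-D3(BJ)/def2-SVP in the gas phase. With low modes after Grimme we have a barrier of 23.7 kcal/mol in free energy (low modes after Grimme, 1 atm) above the separated molecules at ωB97M-V/def2-TZVP//B3LYP-D3(BJ)/def2-SVP in the gas phase.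

For a dissolved species, the standard state of a free energy is the reference concentration, the amount per litre at which each molecule is counted. On that reference the harmonic treatment stands at a barrier of 21.7 kcal/mol in free energy (harmonic, 1 M) above the separated molecules at ωB97M-V/def2-TZVP//B3LYP-D3(BJ)/def2-SVP in the gas phase. The Grimme treatment of the low modes then brings us to a barrier of 21.8 kcal/mol in free energy (low modes after Grimme, 1 M) above the separated molecules at ωB97M-V/def2-TZVP//B3LYP-D3(BJ)/def2-SVP in the gas phase.

Where does the step lead? We reach a reaction energy in electronic energy between the minima at the two ends of the path at ωB97M-V/def2-TZVP//B3LYP-D3(BJ)/def2-SVP in the gas phase that comes to -21.3 kcal/mol. The step has a reaction energy in electronic energy between the minima at the two ends of the path at B3LYP-D3(BJ)/def2-SVP in the gas phase that comes to -20.7 kcal/mol. The calculation adds a reaction energy in electronic energy between the separate, relaxed molecules of the two sides at ωB97M-V/def2-TZVP//B3LYP-D3(BJ)/def2-SVP in the gas phase that comes to -28.4 kcal/mol. The blind forecast of -16.0 kcal/mol for the reaction energy in electronic energy between the separate, relaxed molecules of the two sides at ωB97M-V/def2-TZVP//B3LYP-D3(BJ)/def2-SVP in the gas phase lies 12.4 kcal/mol over the calculated value.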